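Which bonds have to be made in `CC(=O)[N-:5][N+:7](C)=[CH2:8].Fc1ccccc1[C:4]#[CH:3]>>CC(=O)[N:5]1[N:7](C)[CH2:8][C:4](c2ccccc2F)=[CH:3]1`? Read the drawing atom by atom with me. C8-C4 forms and N5-C3 forms. C8-N7 drops to a single bond, and C4-C3 goes from a triple to a double bond. In the left partner, N5 carries the acetyl group and the formal negative charge, and N7 carries the methyl group and the formal positive charge. C8 is the methylene end on N7. In the right partner, C3 is the terminal alkyne carbon and C4 bears the fluorophenyl ring. The product carries a five-membered ring.

The step drawn here, read from left to right, is a 1,3-dipolar cycloaddition of an azomethine imine to an alkyne.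

So how high is the barrier? And what do you mean when you say "the barrier": which kind of energy, counted from which zero? One saddle point can carry several correct numbers, so let us take them in turn. For a start, unless the sentence names something else, read every energy as electronic energy at ωB97M-V/def2-TZVP on geometries from B3LYP-D3(BJ)/def2-SVP in the gas phase and every barrier as measured from the separated molecules.

Begin with the bare electronic energy. The saddle point comes out at a 9.4 kcal/mol barrier above the separated molecules, in electronic energy at ωB97M-V/def2-TZVP//B3LYP-D3(BJ)/def2-SVP in the gas phase. Now bring in the zero-point energy, and the calculation has a 10.3 kcal/mol barrier above the separated molecules, in electronic energy with zero-point energy at ωB97M-V/def2-TZVP//B3LYP-D3(BJ)/def2-SVP in the gas phase. Enthalpy is the next kind, and here the saddle point stands at a 10.0 kcal/mol barrier above the separated molecules, in enthalpy at ωB97M-V/def2-TZVP//B3LYP-D3(BJ)/def2-SVP in the gas phase. What about free energy? The computed value is a 23.4 kcal/mol barrier above the separated molecules, in free energy (harmonic, 1 atm) at ωB97M-V/def2-TZVP//B3LYP-D3(BJ)/def2-SVP in the gas phase. Give the low modes their other treatment, and you arrive at a 24.3 kcal/mol barrier above the separated molecules, in free energy (low modes after Grimme, 1 atm) at ωB97M-V/def2-TZVP//B3LYP-D3(BJ)/def2-SVP in the gas phase.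

Does the standard state count as well? The standard state of a free energy says at which fixed amount each species is counted: a pressure for a gas, and the molar concentration for a dissolved species. On the molar footing, the harmonic treatment comes to a 21.5 kcal/mol barrier above the separated molecules, in free energy (harmonic, 1 M) at ωB97M-V/def2-TZVP//B3LYP-D3(BJ)/def2-SVP in the gas phase. The other treatment of the low modes comes to a 22.4 kcal/mol barrier above the separated molecules, in free energy (low modes after Grimme, 1 M) at ωB97M-V/def2-TZVP//B3LYP-D3(BJ)/def2-SVP in the gas phase.

Now the starting point. So far every count began at the separated molecules. Two partners can also form a complex, and that minimum is a zero of its own. Back in electronic energy, the computed climb is a 15.6 kcal/mol barrier above the complex of the two partners, in electronic energy at ωB97M-V/def2-TZVP//B3LYP-D3(BJ)/def2-SVP in the gas phase. And free energy from that zero? The optimised structures lead to a 19.1 kcal/mol barrier above the complex of the two partners, in free energy (harmonic, 1 atm) at ωB97M-V/def2-TZVP//B3LYP-D3(BJ)/def2-SVP in the gas phase.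

How far apart do the two zeros lie? Counted from the complex of the two partners the barrier in electronic energy at B3LYP-D3(BJ)/def2-SVP in the gas phase is 8.2 kcal/mol higher than counted from the separated molecules. Keep basis-set superposition in mind: with a double-zeta basis, partners that sit close use each other's basis functions, so the complex and the saddle point both come out a few kcal/mol too low relative to the separated molecules.

And where does the step lead? The step has a reaction energy of -55.8 kcal/mol between the minima at the two ends of the path, in electronic energy at B3LYP-D3(BJ)/def2-SVP in the gas phase. The path has a reaction energy of -55.2 kcal/mol between the minima at the two ends of the path, in electronic energy at ωB97M-V/def2-TZVP//B3LYP-D3(BJ)/def2-SVP in the gas phase.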